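`O=[C:8]1[CH:5]=[C:7](c2ccccc2)[C@H:4]1C(F)(F)F>>O=[C:8]=[CH:5]/[C:7](c1ccccc1)=[CH:4]/C(F)(F)F`

`O=[C:8]1[CH:5]=[C:7](c2ccccc2)[C@H:4]1C1OCCO1>>O=[C:8]=[CH:5]/[C:7](c1ccccc1)=[CH:4]/C1OCCO1`

One class holds both reactions shown: taken from left to right as drawn, either one is an electrocyclic ring opening of a cyclobutenone to a vinylketene.

The trifluoromethyl member and the 1,3-dioxolan-2-yl member share one framework: a four-membered carbon ring in which C8 carries the ketone oxygen, C5 carries a hydrogen, C7 carries the phenyl group, and C4 carries a hydrogen and the group that varies. The ring runs C8, C5, C7, C4 and back to C8, with a double bond between C5 and C7. That cyclobutenone stands on the left-hand side of each reaction. On the right-hand side stands an open chain of those four carbons, with the ketene oxygen at the C8 end and the varied group at the C4 end.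

The bond changes are alike in both members. C8-C4 breaks, and the ring is gone. C8-C5 rises to a double bond, so C8 has double bonds to both oxygen and C5. C7-C4 rises to a double bond. C5-C7 drops to a single bond.

The one group that is changed stands on C4. In the trifluoromethyl member it is a carbon bearing three fluorines. In the 1,3-dioxolan-2-yl member it is a five-membered ring with two oxygens, joined through the carbon between them. On both sides of each reaction, this group sits directly on C4, an atom whose bonds change: on the left C4 is the ring carbon bonded to C8, and on the right it is one end of the C7-C4 double bond.

The reaction energies compared are electronic ones, for the gas phase; the four numbers rest on the structures optimised at B3LYP-D3(BJ)/def2-SVP; reaction energies are ranked with their signs, the more negative being the lower, and not ranked at 1.0 kcal/mol or less apart; both reaction energies are defined alike: the difference between the reactant and the product, each at its lowest located minimum, with the left-hand side subtracted.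

The trifluoromethyl member has a reaction energy of 4.1 kcal/mol at B3LYP-D3(BJ)/def2-SVP, the 1,3-dioxolan-2-yl member one of 2.3 kcal/mol: a difference of 1.8 kcal/mol, and the 1,3-dioxolan-2-yl member lies lower.

Taken at ωB97M-V/def2-TZVP, the reaction energy is 4.4 kcal/mol in the trifluoromethyl member's case and 2.4 kcal/mol in the 1,3-dioxolan-2-yl member's: the 1,3-dioxolan-2-yl member is lower in reaction energy by 2.0 kcal/mol.

The difference, the 1,3-dioxolan-2-yl member's reaction energy less the trifluoromethyl member's, is itself a reaction energy: that of a formal exchange, the 1,3-dioxolan-2-yl member's reaction run forwards and the trifluoromethyl member's run backwards.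

Putting ωB97M-V/def2-TZVP in place of B3LYP-D3(BJ)/def2-SVP shifts the trifluoromethyl member's reaction energy by +0.3 kcal/mol and the 1,3-dioxolan-2-yl member's by +0.1 kcal/mol: the difference goes from -1.8 kcal/mol to -2.0 kcal/mol, a change of 0.2 kcal/mol.

From 307 reactions of this class 350 pairs were formed and counted: the median sizes are 2.2 kcal/mol for the shift of a reaction energy and 0.8 kcal/mol for the change of a difference; in eight pairs out of ten the change stays at 1.4 kcal/mol or less; 259 pairs can be ranked at B3LYP-D3(BJ)/def2-SVP, and at ωB97M-V/def2-TZVP the ranking is unchanged in 214, reversed in none and lost, as too close, in 45; the pairs counted for the class include this pair.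

For one more pair from the class, the difference at B3LYP-D3(BJ)/def2-SVP serves as the estimate at ωB97M-V/def2-TZVP, to within 1.4 kcal/mol eight times out of ten; the lower member stays the lower in 214 of 259 pairs that can be ranked; one reaction energy alone shifts by 2.2 kcal/mol in the median, at least double the 0.8 kcal/mol of a difference; the counts compare one setting with the other and give no verdict on either level.

The rule, applied to this pair, misses by 0.2 kcal/mol, within the 1.4 kcal/mol allowed; at B3LYP-D3(BJ)/def2-SVP as at ωB97M-V/def2-TZVP, the lower reaction energy belongs to the 1,3-dioxolan-2-yl member.

How often such an estimate holds was counted on some computed cases of the class; for further cases it may hold less often.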